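Exam question: how far along its path does the saddle point of this step lie, and where does that place the step among others of its class?

At the reactant end of the path, before any bond has started to change, two separate molecules are present: `Clc1ccc([C:2]#[N+:6][S-:3])cc1` and `CC(=O)[C:8]#[CH:7]`. The step as drawn is `Clc1ccc([C:2]#[N+:6][S-:3])cc1.CC(=O)[C:8]#[CH:7]>>CC(=O)[c:8]1[c:2](-c2ccc(Cl)cc2)[n:6][s:3][cH:7]1`. As drawn, from left to right, this step is a 1,3-dipolar cycloaddition of a nitrile sulfide to an alkyne.

Take the nitrile sulfide. It contains a chain of three atoms, C2, N6 and S3. C2 is joined to N6 by a triple bond, and N6 is joined to S3 by a single bond. As drawn, N6 carries a positive formal charge and S3 a negative formal charge. The chain therefore ends in C2 at one side and S3 at the other. C2 bears a benzene ring, and that ring carries a chlorine atom para to C2.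

Now take the alkyne. Its triple bond joins C8 to C7. C7 is the terminal carbon and bears one hydrogen. C8 bears an acetyl group, so a carbonyl carbon stands directly next to C8, with a methyl group beyond it.

The labels pair the ends of the chain with the ends of the alkyne. C2-C8 forms between the carbon bearing the para-chlorophenyl group and the carbon bearing the acetyl group. S3-C7 forms between the sulfur and the carbon bearing the hydrogen. No atom leaves either molecule. C2-N6 and C8-C7 remain links between the same atoms: each is a triple bond in a reactant and a ring bond in the product.

The product is `CC(=O)[c:8]1[c:2](-c2ccc(Cl)cc2)[n:6][s:3][cH:7]1`, which is drawn without formal charges. Its five-membered ring runs C8, C2, N6, S3, C7 and back to C8. The para-chlorophenyl group stays on C2, the acetyl group stays on C8, and the hydrogen stays on C7. The two substituted ring carbons are thus neighbours, and the sulfur lies between the nitrogen and the carbon bearing the hydrogen.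

Counted from the complex of the two partners, the energies are electronic, at B3LYP-D3(BJ)/def2-SVP in the gas phase; how far a bond has come is measured by the share made of its change in Wiberg bond order from end to end of the path. 10.5 kcal/mol is the barrier, -71.1 kcal/mol the reaction energy. At the saddle point C2-C8 measures 2.46 Å (bond order 0.18) and S3-C7 measures 2.49 Å (bond order 0.33). At the saddle point the two forming bonds have come 20% of their way on the mean; its class, 205 steps computed alike, has a median of 18%, with eight of ten from 16% to 20%: this step lies at the upper edge of that span. Halved at the median of their reaction energies, -75.4 kcal/mol, these steps show a median of 17% at the saddle points of the more downhill half and of 19% in the other half: in this class the bonds have come less far at the saddle points of the more downhill steps; this step is of the less downhill half. Its class beside two others computed alike, in the order of their median reaction energies; each gives that median and the median of how far the bonds have come at the saddle points: this step's class, 205 steps: -75.4 kcal/mol, 18%; a 1,3-dipolar cycloaddition of a diazo compound to an alkene, 657 steps: -23.3 kcal/mol, 34%; a [1,5]-sigmatropic hydrogen shift, 508 steps: -3.4 kcal/mol, 49%. B3LYP-D3(BJ)/def2-SVP puts this step's reaction energy too high: on the same geometries ωB97M-V/def2-TZVP gives -80.6 kcal/mol. At ωB97M-V/def2-TZVP the median reaction energy for this step's class would be about -83 kcal/mol in place of -75.4 kcal/mol. At ωB97M-V/def2-TZVP the median reaction energy for the 1,3-dipolar cycloaddition of a diazo compound to an alkene would be about -31 kcal/mol in place of -23.3 kcal/mol.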